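How far apart do the barriers of this step lie in two kinds of calculation, and what do I allow for on a next step of its class?

Start with the groups on the reacting atoms, as drawn: `C[BH-:4](C)[N+:9](C1OCCO1)=[CH2:7]>>C[B:4](C)[N:9](C1OCCO1)[CH3:7]`. In the reactant, B4 bears two methyl groups and H4, and it carries the formal negative charge. Its neighbour N9 carries the formal positive charge; besides B4, it holds a five-membered ring of three carbons and two oxygens, joined through the carbon that lies between the two oxygens, and a double bond to C7, a methylene end.

As drawn, from left to right, this step is a hydride shift from boron to carbon in the Lewis adduct of a borane and an imine. The step starts from the Lewis adduct of the borane and the imine, and the B-N bond stays; the saddle point and the path are computed here for that adduct alone, in the gas phase.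

Now read the changes between the named atoms. B4-H4 breaks and H4-C7 forms, and C7-N9 drops to a single bond. In the product, C7 is a methyl group on N9, with H4 among its three hydrogens. B4 now holds three bonds, to its two methyl groups and N9, and neither B4 nor N9 carries a formal charge.

Electronic energies in the gas phase, barriers from the reactant at its lowest located minimum; both levels on geometries from B3LYP-D3(BJ)/def2-SVP. The barrier of this step: 24.8 kcal/mol at B3LYP-D3(BJ)/def2-SVP; 24.1 kcal/mol at ωB97M-V/def2-TZVP; the move, -0.7 kcal/mol. The median move among 108 steps of its class computed alike is -0.6 kcal/mol; eight of ten are found in the span from -1.8 kcal/mol to +0.3 kcal/mol: this step lies inside that span. Here the allowance outweighs the class's median move, -0.6 kcal/mol; take the barrier at B3LYP-D3(BJ)/def2-SVP of a next step computed alike and add the median of its class; the barrier at ωB97M-V/def2-TZVP should lie within 1.2 kcal/mol of that: eight of ten or more of the counted steps lay inside. With no median added, this step's two barriers, 24.8 kcal/mol and 24.1 kcal/mol, are 0.7 kcal/mol apart; the sum with the median is 24.2 kcal/mol, 0.1 kcal/mol the distance left: within the allowance. This step is itself among the 108 steps counted.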